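You asked: what does changing the halogen on the diene from bromine to fluorine do to this cycloaddition with the chlorinated quinone?

Let's start with the drawings. The two dienes are `C=CC(=C)Br` and `C=CC(=C)F`, and each adds to the quinone `O=C1C=CC(=O)C(Cl)=C1`. The labelled step for the bromo member is `Br[C:9]([CH:2]=[CH2:1])=[CH2:5].O=C1C=CC(=O)[CH:4]=[C:8]1Cl>>O=C1C=CC(=O)[C@H:4]2[CH2:5][C:9](Br)=[CH:2][CH2:1][C@@:8]12Cl`. The halogen is the one thing that varies, and it stands on C9. That carbon gains no new bond to the quinone, but it is bonded directly to C5, one end of the diene, and C5 does gain one. C5 joins C4, a quinone carbon that bears hydrogen. The other diene end, C1, joins C8, the quinone carbon that bears chlorine, and that chlorine is common to both members. C1-C8 and C5-C4 form, C2-C9 rises to a double bond, and C1-C2, C9-C5 and C8-C4 drop to single bonds.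

What might one expect from the structures alone? The forecaster reasoned that the quinone would draw electrons from the diene, and that the barrier would depend chiefly on how easily the diene parts with electron density. The forecaster argued that fluorine would withdraw strongly and pull the occupied pi levels down. It reasoned that bromine would withdraw less and would spread the developing positive charge more softly. The forecaster judged that these points would outweigh the weaker pi donation of bromine. The forecaster expected the bromo member to have the lower barrier, and it guessed a size for the gap.

The level is ωB97M-V/def2-TZVP//B3LYP-D3(BJ)/def2-SVP in the gas phase and the energies are given in electronic energy, unless something else is named; a barrier is counted from the separated molecules. On the order of the two barriers: the blind forecast that the bromo member would have the lower barrier holds: the barrier in electronic energy above the separated molecules at ωB97M-V/def2-TZVP//B3LYP-D3(BJ)/def2-SVP in the gas phase for the fluoro member, 18.8 kcal/mol, is higher than that for the bromo member, 17.5 kcal/mol. Between the members, the barrier in electronic energy above the separated molecules at ωB97M-V/def2-TZVP//B3LYP-D3(BJ)/def2-SVP in the gas phase of the bromo member lies 1.3 kcal/mol below that of the fluoro member. The blind forecast of 1.2 kcal/mol for the gap by which the bromo member would lie below the other, both barriers taken in electronic energy above the separated molecules at ωB97M-V/def2-TZVP//B3LYP-D3(BJ)/def2-SVP in the gas phase, came out 0.1 kcal/mol too small, which counts as a hit.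

Now let's look at each transition state, where the reacting atoms form a ring of six atoms, exo in both members. The bond to ask about is C5-C4, whose diene end is bonded to the halogen-bearing C9, and beside it stands C1-C8. C5-C4 at the transition state of the bromo member, 2.12 Å, is shorter than C1-C8, 2.37 Å. C5-C4 at the transition state of the fluoro member, 2.13 Å, is shorter than C1-C8, 2.36 Å. Bond orders are Wiberg bond orders in the IAO basis, at B3LYP-D3(BJ)/def2-SVP. With those in mind, C5-C4 is further along than C1-C8 at the transition state of the bromo member. Setting the members side by side, the two members are about the same in the C1-C8 distance, the C5-C4 distance, the mean share of their change in bond order that the two forming bonds have made and the synchronicity, all at the transition state. As for the position on the path, the transition state is early in both members.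

The step ends in `O=C1C=CC(=O)[C@]2(Cl)CC=C(Br)C[C@H]12` and `O=C1C=CC(=O)[C@@]2(Cl)CC=C(F)C[C@@H]12`, and for these two ends the reaction energy in electronic energy between the separate, relaxed molecules of the two sides at ωB97M-V/def2-TZVP//B3LYP-D3(BJ)/def2-SVP in the gas phase for the fluoro member, -45.1 kcal/mol, is higher than that for the bromo member, -46.4 kcal/mol. For a second reading of the two barriers, the barrier in electronic energy above the separated molecules at B3LYP-D3(BJ)/def2-SVP in the gas phase for the bromo member, 10.8 kcal/mol, is lower than that for the fluoro member, 12.4 kcal/mol.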